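From `[H]/N=C\[CH:4]([OH:3])[C:1](O)=[O:9]>>[H]/N=C\[C:4](=[O:3])[CH:1](O)[OH:9]` the bonds to be made are C1-H4 and O9-H3, and those to be broken are C4-H4 and O3-H3. This step is classed by the bonds that change in it: a carbon-hydrogen bond forms, a hydrogen-oxygen bond forms, a carbon-hydrogen bond breaks, a hydrogen-oxygen bond breaks, a carbon-oxygen single bond becomes a double bond and a carbon-oxygen double bond becomes a single bond; the other members are steps that start from one molecule, taken from two public data sets and computed anew, that share this pattern. In the steps of one class the same bonds change and the same ones share an atom; the members have at most 10 non-hydrogen atoms. The reactant is a neutral carboxylic acid, with no formal charge on any atom as drawn. Its carboxyl carbon C1 bears a hydroxyl group and the doubly bonded oxygen O9. C1 is joined to C4, which carries H4, the hydroxyl oxygen O3 with its hydrogen H3, and a carbon that is double-bonded to an imine nitrogen bearing one hydrogen. Each of the two hydrogens passes between atoms of the same element: H4 from carbon C4 to carbon C1, and H3 from oxygen O3 to oxygen O9. C4-O3 rises to a double bond, and C1-O9 drops to a single bond. At the saddle point the reacting atoms form a ring of six atoms. The product is new at both carbons: C4 is now a ketone carbon, and C1 bears the former H4 and two hydroxyl groups, one of them O9 with the former H3. Barriers from the minimum at the reactant end of the path, in electronic energy, in the gas phase, on geometries optimised at B3LYP-D3(BJ)/def2-SVP. At B3LYP/def2-SVP this step's barrier is 55.6 kcal/mol, at B3LYP-D3(BJ)/def2-SVP 55.7 kcal/mol: a move by +0.1 kcal/mol. Eight of ten of the 80 steps of its class computed alike show a move between -1.2 kcal/mol and +0.1 kcal/mol, with a median of -0.5 kcal/mol: this step lies at the upper edge of that span. The class's median move is small, -0.5 kcal/mol, so it is the allowance that counts; what carries over to a next step computed alike is the barrier at B3LYP/def2-SVP plus the class's median, with an allowance of 0.7 kcal/mol, as an estimate of the barrier at B3LYP-D3(BJ)/def2-SVP: of the steps counted, eight of ten or more bear that out. Left as it stands, this step's 55.6 kcal/mol at B3LYP/def2-SVP lies 0.1 kcal/mol from its barrier at B3LYP-D3(BJ)/def2-SVP; once the median is added the distance is 0.6 kcal/mol (the sum: 55.1 kcal/mol): within the allowance; for this one step adding the median widens the miss. This step is itself among the 80 steps counted.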